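`C/[N:8]=[N+:2](\C)[N-:5]C.FC[C:1]#[CH:7]>>C[N:8]1[N:2](C)[N:5](C)[C:1](CF)=[CH:7]1`

`COC(=O)[N-:5]/[N+:2](C)=[N:8]/C.FC[C:1]#[CH:7]>>COC(=O)[N:5]1[N:2](C)[N:8](C)[CH:7]=[C:1]1CF`

The two reactions shown share their class: either one, taken from left to right as drawn, is a 1,3-dipolar cycloaddition of an azimine to an alkyne.

One change between the two structures: N5 carries a methyl group in the methyl member and a methoxycarbonyl group, attached through its carbonyl carbon, in the methoxycarbonyl member. Left-hand side, both members: two separate molecules. One is the azimine, a chain N8-N2-N5 with a double bond N8-N2, a positive charge on N2, a negative charge on N5, and a methyl group on each of N8 and N2. The other is the alkyne, with its triple bond C7-C1, a hydrogen on C7 and a fluoromethyl group on C1. Right-hand side: one molecule, a five-membered ring of N8, N2, N5, C1 and C7, with no formal charges. New on this side are two bonds, N8-C7 and N5-C1, and they close the ring. N8-N2 drops to a single bond, and C7-C1 is double on this side. No pair of atoms loses its bond outright. On each side the changed group sits directly on an atom whose bonds change: on the left on N5, the negatively charged end of the azimine, on the right on N5 as a ring atom, next to C1.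

A difference of 1.0 kcal/mol or less is too close to call; above that, the lower reaction energy is the more negative or less positive one; both reaction energies are defined alike: the difference between the separate, relaxed molecules of the two sides, with the left-hand side subtracted; the four numbers rest on the structures optimised in the gas phase; neither the kind of energy nor the level changes: each number is an electronic reaction energy at B3LYP-D3(BJ)/def2-SVP.

In the gas phase, -57.4 kcal/mol is computed as the reaction energy of the methyl member, -68.4 kcal/mol as that of the methoxycarbonyl member: the methoxycarbonyl member is lower in reaction energy by 11.0 kcal/mol.

Taken in a conductor-like polarizable continuum model of acetonitrile, the reaction energy is -52.0 kcal/mol in the methyl member's case and -58.8 kcal/mol in the methoxycarbonyl member's, so that the methoxycarbonyl member lies 6.8 kcal/mol lower.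

Subtracting the methyl member's reaction energy from the methoxycarbonyl member's gives the energy of a formal exchange: the methoxycarbonyl member's reaction forwards, the methyl member's backwards.

Between the gas phase and the conductor-like model of acetonitrile the shifts in reaction energy are +5.4 kcal/mol for the methyl member, +9.6 kcal/mol for the methoxycarbonyl member; the difference was -11.0 kcal/mol and becomes -6.8 kcal/mol: a change of 4.2 kcal/mol.

For 570 pairs from 377 reactions of the class, this change of medium shifts a reaction energy by 6.7 kcal/mol and the difference within a pair by 1.4 kcal/mol, median sizes; in eight pairs out of ten the difference changes by at most 3.1 kcal/mol; ranking is possible in the gas phase for 447 pairs: in the conductor-like model of acetonitrile the ranking comes out the same in 399, opposite in 4, too close to call in 44; that count includes this pair.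

Looking ahead to the next pair of this class, estimate the difference in the conductor-like model of acetonitrile by the one in the gas phase; eight times out of ten the two lie within 3.1 kcal/mol; of the 447 ranked pairs the ranking survives in 399; the 1.4 kcal/mol of a difference compares with 6.7 kcal/mol for a reaction energy on its own: at least double; whether the continuum model is right in itself, these counts do not say.

This pair: a change of 4.2 kcal/mol in the difference, outside the 3.1 kcal/mol that covers eight pairs in ten; in the gas phase as in the conductor-like model of acetonitrile, the lower reaction energy belongs to the methoxycarbonyl member.

How often such an estimate holds was counted on some computed cases of the class; for further cases it may hold less often.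

On the same geometries the more reliable ωB97M-V/def2-TZVP gives gas-phase reaction energies of -56.3 kcal/mol for the methyl member and -66.0 kcal/mol for the methoxycarbonyl member.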